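`CC[C:4]#[N+:5][O-:8].CC[C:1]#[C:6]C>>CC[c:4]1[n:5][o:8][c:6](C)[c:1]1CC`

`CC[C:4]#[N+:5][O-:8].C[C:6]#[C:1]Br>>CC[c:4]1[n:5][o:8][c:6](C)[c:1]1Br`

The pair shown is made of two reactions of a single class: each time, from left to right as drawn, a 1,3-dipolar cycloaddition of a nitrile oxide to an alkyne.

Both left-hand sides hold the same nitrile oxide, `CC[C:4]#[N+:5][O-:8]`, in which C4 is triply bonded to N5, N5 bears O8, and formal charges stand on N5 and O8. Each alkyne has a triple bond between C1 and C6, with a methyl group on C6: `CC[C:1]#[C:6]C` in the ethyl member, `C[C:6]#[C:1]Br` in the bromo member. Each right-hand side is a single molecule, `CC[c:4]1[n:5][o:8][c:6](C)[c:1]1CC` for the ethyl member and `CC[c:4]1[n:5][o:8][c:6](C)[c:1]1Br` for the bromo member, built around a five-membered ring of C4, N5, O8, C6 and C1. This ring has two bonds that the left-hand side lacks: C4-C1 forms and O8-C6 forms. No pair of atoms bonded on the left-hand side is parted on the right-hand side. What is gone is the triple bond in C4-N5 and in C1-C6, each of these being a double bond in the ring when it is written with alternating bonds; the formal charges are gone as well. The one group that is changed is the substituent on C1: the ethyl member has an ethyl group there, the bromo member a bromine atom. On both sides this group is bonded directly to C1, one of the atoms whose bonds change, and in the ring C1 stands between C4 and C6.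

Both reaction energies are defined alike: the difference between the separate, relaxed molecules of the two sides, with the left-hand side subtracted; what is compared throughout is the reaction energy at B3LYP-D3(BJ)/def2-SVP in the gas phase; reaction energies are ranked with their signs, the more negative being the lower, and not ranked at 1.0 kcal/mol or less apart; neither kind of energy has structures of its own: structures and harmonic frequencies are those of B3LYP-D3(BJ)/def2-SVP; a molecule's zero-point-corrected energy takes in, beside the electronic energy, the energy that its harmonic vibrations keep at absolute zero. Taken in electronic energy, the reaction energy is -79.4 kcal/mol in the ethyl member's case and -85.2 kcal/mol in the bromo member's, so that the bromo member lies 5.8 kcal/mol lower. The ethyl member has a reaction energy of -74.9 kcal/mol in the zero-point-corrected energy, the bromo member one of -81.0 kcal/mol; the two differ by 6.1 kcal/mol, with the bromo member the lower. The difference, the bromo member's reaction energy less the ethyl member's, is what a formal exchange would cost or give: the bromo member's reaction forwards together with the ethyl member's backwards. Between electronic energy and the zero-point-corrected energy the shifts in reaction energy are +4.5 kcal/mol for the ethyl member, +4.2 kcal/mol for the bromo member; the difference reads -5.8 kcal/mol in electronic energy and -6.1 kcal/mol in the zero-point-corrected energy and so changes by 0.3 kcal/mol. From 172 reactions of this class 245 pairs were formed and counted: one reaction energy shifts by 4.8 kcal/mol and a pair's difference by 0.2 kcal/mol (median sizes); in eight pairs out of ten the difference changes by 0.4 kcal/mol at most; ranking is possible in electronic energy for 156 pairs: in the zero-point-corrected energy the ranking comes out the same in 152, opposite in none, too close to call in 4; this pair was itself counted for the class. If a further pair from the class is to be judged, the difference in the zero-point-corrected energy can be put equal to the one in electronic energy, a rule that is off by 0.4 kcal/mol or less eight times out of ten; the lower member stays the lower in 152 of 156 pairs that can be ranked; single reaction energies are shifted at least twice as much, 4.8 kcal/mol against 0.2 kcal/mol in the median; the accuracy of the harmonic treatment is not what these counts test. In this pair the difference changes by 0.3 kcal/mol, within the rule's 0.4 kcal/mol; and the bromo member keeps the lower reaction energy from electronic energy to the zero-point-corrected energy.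

How often such an estimate holds was counted on some computed cases of the class; for further cases it may hold less often.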